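`C[C:1]#[N+:2][N-:4]c1ccccc1.FC(F)(F)[N:8]=[CH2:3]`

Five atoms make up the ring in which the bonds change: C1, N2 and N4 in one reactant, C3 and N8 in the other. The reaction as drawn is `C[C:1]#[N+:2][N-:4]c1ccccc1.FC(F)(F)[N:8]=[CH2:3]>>C[C:1]1=[N:2][N:4](c2ccccc2)[CH2:3][N:8]1C(F)(F)F`. As drawn, from left to right, this step is a 1,3-dipolar cycloaddition of a nitrile imine to an imine.

In `C[C:1]#[N+:2][N-:4]c1ccccc1` the chain of C1, N2 and N4 carries the methyl group on C1 and the phenyl group on N4. N2 bears the formal positive charge, N4 bears the formal negative charge, and C1-N2 is drawn as a triple bond. In `[CH2:3]=[N:8]C(F)(F)F` N8 carries the trifluoromethyl group, and C3 is a methylene end joined to N8 by a double bond. Two bonds form, C1-N8 and N4-C3, and as drawn none breaks. N8-C3 drops to a single bond. In `C[C:1]1=[N:2][N:4](c2ccccc2)[CH2:3][N:8]1C(F)(F)F` C1-N2 is drawn as a double bond, and the formal charges of the chain are gone. Read round the new ring, C1 is joined to N2, N2 to N4, N4 to C3, C3 to N8, and N8 back to C1. Each ring nitrogen that began with a substituent still carries it: the phenyl group stands on N4 and the trifluoromethyl group on N8.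

What the drawings leave open is where the transition state lies on the path and how high it stands. The level is B3LYP-D3(BJ)/def2-SVP in the gas phase and the energies are given in electronic energy, unless something else is named; a barrier is counted from the complex of the two partners. Charges are IAO charges and bond orders are Wiberg bond orders in the IAO basis.

The atoms to look at along the path are the two pairs that become bonded, C1 with N8 and N4 with C3. For these pairs, 2% into the stretch of the path in which the bonds change, the electronic energy at B3LYP-D3(BJ)/def2-SVP in the gas phase stands at 1.8 kcal/mol above the complex of the two partners; C1-N8 is 2.84 Å long (bond order 0.03), N4-C3 is 2.53 Å long (0.10).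

Where does the transition state lie? The transition state lies at 40% of the stretch of the path in which the bonds change.

How high is the barrier? The calculation gives a barrier in electronic energy above the complex of the two partners at B3LYP-D3(BJ)/def2-SVP in the gas phase that comes to 4.9 kcal/mol. Beside it stands a barrier in electronic energy above the complex of the two partners at ωB97M-V/def2-TZVP//B3LYP-D3(BJ)/def2-SVP in the gas phase that comes to 5.0 kcal/mol.

At the transition state, the same two pairs of atoms are again the ones to look at. In the optimised structure, 40% into the stretch of the path in which the bonds change, the electronic energy at B3LYP-D3(BJ)/def2-SVP in the gas phase stands at 4.9 kcal/mol above the complex of the two partners; C1-N8 is 2.30 Å long (bond order 0.20), N4-C3 is 2.18 Å long (0.31).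

At 40% of that stretch the path is not yet at its end: the energy there lies 57.3 kcal/mol above the minimum at the product end of the path. The calculation finds a -52.4 kcal/mol reaction energy in electronic energy between the minima at the two ends of the path at B3LYP-D3(BJ)/def2-SVP in the gas phase.

How far have the bond changes come at the transition state? Judged by how far the bond changes have come at the transition state, 24% on average (under 40% early, over 60% late), the transition state is early; the per cent of the stretch says where it lies on the way, which is another measure.

For the path as a whole, along the path the bonds change in one stage.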